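`[CH3:3][OH:4].C[C@H](c1ccoc1)[CH:9]=[O:5]>>[CH2:3]=[O:4].C[C@H](c1ccoc1)[CH2:9][OH:5]`

`[CH3:3][OH:4].COc1ccc([C@@H](C)[CH:9]=[O:5])cc1>>[CH2:3]=[O:4].COc1ccc([C@@H](C)[CH2:9][OH:5])cc1`

As drawn, from left to right, either reaction is an uncatalysed transfer of two hydrogens from an alcohol to a carbonyl group.

What stays the same in both reactions is the alcohol, methanol, and the reacting part of its partner: an aldehyde whose carbonyl carbon C9 carries O5 and is joined to a stereocentre bearing a methyl group and a hydrogen. Methanol supplies H3 from its carbon C3 and H4 from its oxygen O4. The bonds H3-C3 and O4-H4 break, and the bonds H3-C9 and H4-O5 form. C3-O4 rises to a double bond, and C9-O5 drops to a single bond. The one group that is changed is the ring on the stereocentre. The 3-furyl member carries a five-membered ring with one oxygen, attached through a ring carbon that is not bonded to that oxygen. The 4-methoxyphenyl member carries a six-membered benzene ring with a methoxy group on the carbon opposite the point of attachment. The stereocentre is the neighbour of C9, and the ring's point of attachment stands two bonds from C9; no bond of this group forms or breaks. The products are formaldehyde and a primary alcohol in which C9 carries the former H3 and O5 carries the former H4.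

Electronic energy and the gas phase apply to every barrier here; the geometries come from B3LYP-D3(BJ)/def2-SVP for both levels; no lower barrier is named where the two lie within 1.0 kcal/mol; a barrier means, for both members, the height above the separated molecules. For the 3-furyl member the barrier at B3LYP-D3(BJ)/def2-SVP is 20.9 kcal/mol, for the 4-methoxyphenyl member it is 22.0 kcal/mol; the 3-furyl member's is the lower by 1.1 kcal/mol. At B3LYP-D3(BJ)/def2-TZVP one finds a barrier of 26.3 kcal/mol for the 3-furyl member and of 26.5 kcal/mol for the 4-methoxyphenyl member; with 0.2 kcal/mol between the two, the barriers are too close to call. Going from B3LYP-D3(BJ)/def2-SVP to B3LYP-D3(BJ)/def2-TZVP, the barrier of the 3-furyl member moves by +5.4 kcal/mol, that of the 4-methoxyphenyl member by +4.5 kcal/mol: the gap (the 4-methoxyphenyl member's barrier less the 3-furyl member's) goes from +1.1 kcal/mol to +0.2 kcal/mol and so moves by 0.9 kcal/mol. For the 250 pairs counted in this class, which 226 reactions make up, a gap moves by 0.4 kcal/mol in the median where a barrier moves by 5.5 kcal/mol (sizes alone), and by 0.8 kcal/mol or less in eight pairs of ten; the order that is called at B3LYP-D3(BJ)/def2-SVP, in 136 pairs, stands at B3LYP-D3(BJ)/def2-TZVP in 104, is turned round in none and is too close to call in 32; this pair is among those counted. Where a further pair of the class comes in, what the gap is at B3LYP-D3(BJ)/def2-SVP serves as the estimate at B3LYP-D3(BJ)/def2-TZVP, and eight of ten stay within 0.8 kcal/mol of that; a single barrier is another matter: its median move, 5.5 kcal/mol, is at least twice the gap's, 0.4 kcal/mol; these numbers leave aside how near either level comes to the truth. For this pair the gap's move is 0.9 kcal/mol: beyond the 0.8 kcal/mol that covers eight cases of ten; the order of the two is called at B3LYP-D3(BJ)/def2-SVP and too close to call at B3LYP-D3(BJ)/def2-TZVP.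

How often such an estimate holds was counted on some computed cases of the class; for further cases it may hold less often.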